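What sits on the reacting atoms in `C=C/[CH:9]=[N+:4](/C)[O-:1].FC(F)(F)[N:2]=[CH2:7]>>C=C[C@H:9]1[N:4](C)[O:1][N:2](C(F)(F)F)[CH2:7]1`? C9 carries a vinyl group and one hydrogen, and it is double-bonded to N4. N4 holds a methyl group and O1, and it bears the formal positive charge, while O1 bears the formal negative charge. In the partner, N2 carries the trifluoromethyl group and is double-bonded to C7, a methylene end.

As drawn, from left to right, this step is a 1,3-dipolar cycloaddition of a nitrone to an imine. This way round is one of two ways in which these two partners could add; calculation alone does not settle which way such partners take in an experiment.

Which bonds change between the labelled atoms? C9-C7 forms and O1-N2 forms. C9-N4 drops to a single bond, and C7-N2 drops to a single bond.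

What does the product hold? A ring of five atoms runs C9, N4, O1, N2, C7. N4 and O1 are neutral as drawn, with the formal charges gone. C9 has four different neighbours in the product: hydrogen, the vinyl carbon, N4 and C7. The product is drawn as one stereoisomer at that centre.

What shape does the transition state take on this way round? It is exo.

The level is B3LYP-D3(BJ)/def2-SVP throughout, and the kind of energy is electronic; the structures are the gas-phase ones throughout, and a solvent model is laid on them in single-point calculations; the zero of every barrier is the separated molecules. For this step a barrier of 15.3 kcal/mol in a conductor-like polarizable continuum model of acetonitrile stands beside one of 13.5 kcal/mol in the SMD (solvation model based on density) continuum model of acetonitrile, and the shift is -1.8 kcal/mol. In the class as counted, 65 steps, a median shift of -1.1 kcal/mol is found, and a span of -1.7 kcal/mol to -0.6 kcal/mol for eight of ten; this step is not one of the counted; it lies below that span; most steps with a note of their own were left out of such counts, and so was this one. As for a further step of this class, its barrier in the conductor-like model of acetonitrile less 1.1 kcal/mol stands for the one in the SMD model of acetonitrile, the margin being 0.6 kcal/mol, the farthest that the span runs from its median; the margin is as wide as the shift scatters in the class and says nothing of a model's accuracy; at 0.6 kcal/mol the margin is over half of the median's 1.1 kcal/mol: the rule says which way the barrier shifts rather than how far. Taking this step as the case, 15.3 kcal/mol less 1.1 kcal/mol is 14.2 kcal/mol; the calculation in the SMD model of acetonitrile gives 13.5 kcal/mol; the two lie 0.7 kcal/mol apart, outside the margin; had nothing been taken off, 1.8 kcal/mol would lie between the two.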